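`CO[C:2]1=[CH:8][O:3][C:4]1(C)C>>CO[C:2]([CH:8]=[O:3])=[C:4](C)C`

`C[C:4]1(C)[O:3][CH:8]=[C:2]1C(=O)C(F)(F)F>>C[C:4](C)=[C:2](C(=O)C(F)(F)F)[CH:8]=[O:3]`

Read from left to right, both reactions drawn here are of one class: each is a four-electron ring opening of a 2H-oxete.

What stays the same in both reactions is the ring and the way it opens. Each reactant, in the methoxy member and in the trifluoroacetyl member alike, is built on a four-membered ring with one oxygen in it. Going round that ring, C2 is double-bonded to C8, C8 carries a hydrogen and is bonded to O3, O3 is bonded to C4, and C4, which bears two methyl groups, is bonded to C2. In each reaction O3-C4 breaks and the ring opens. C8-C2 drops to a single bond, O3-C8 rises to a double bond, and C2-C4 rises to a double bond. The one change between the members is the group on C2: a methoxy group, bonded through its oxygen, in the methoxy member, and a trifluoroacetyl group, bonded through its carbonyl carbon, in the trifluoroacetyl member. This group sits directly on a reacting atom: C2 lies next to C4, an end of the breaking bond, and C2-C4 and C8-C2 meet at it. Each product is an open chain: C8 is now an aldehyde carbon with O3 as its oxygen, attached to C2, and C2 is double-bonded to C4, which keeps its two methyl groups. The group on C2 stays in place in the product.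

Every barrier below is an electronic energy in the gas phase; gaps of 1.0 kcal/mol or less are left uncalled; either member's barrier starts from the reactant at its lowest located minimum; the geometries come from B3LYP-D3(BJ)/def2-SVP for both levels. The methoxy member's barrier stands at 34.2 kcal/mol and the trifluoroacetyl member's at 24.8 kcal/mol at M06-2X/def2-TZVP; the trifluoroacetyl member's is the lower by 9.4 kcal/mol. The methoxy member comes to a barrier of 31.7 kcal/mol at ωB97M-V/def2-TZVP, the trifluoroacetyl member to one of 22.4 kcal/mol; the gap is 9.3 kcal/mol, and the lower barrier is the trifluoroacetyl member's. Set against M06-2X/def2-TZVP, ωB97M-V/def2-TZVP moves the methoxy member's barrier by -2.5 kcal/mol and the trifluoroacetyl member's by -2.4 kcal/mol; with its sign, as the trifluoroacetyl member's barrier less the methoxy member's, the gap reads -9.4 kcal/mol and then -9.3 kcal/mol: a move of 0.1 kcal/mol. Taking the counted pairs of the class together, 368 pairs of 264 reactions, a single barrier moves by a median of 2.6 kcal/mol, the gap of a pair by a median of 0.2 kcal/mol, signs left aside; eight of ten gaps stay within 0.4 kcal/mol; the order that is called at M06-2X/def2-TZVP, in 296 pairs, stands at ωB97M-V/def2-TZVP in 288, is turned round in none and is too close to call in 8; this pair is among those counted. For a further pair of this class, the gap at M06-2X/def2-TZVP carries over to ωB97M-V/def2-TZVP as it is, within 0.4 kcal/mol in eight cases of ten; a single barrier is another matter: its median move, 2.6 kcal/mol, is at least twice the gap's, 0.2 kcal/mol; these numbers are on the change of level alone, not on how true either level is. Here the gap moves by 0.1 kcal/mol, which is within the allowance of 0.4 kcal/mol; and the order stands: the lower barrier is the trifluoroacetyl member's at M06-2X/def2-TZVP and at ωB97M-V/def2-TZVP.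

How often such an estimate holds was counted on some computed cases of the class; for further cases it may hold less often.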